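Look at the drawn reactant, `C[C:6](C)=[CH:7][CH:3]=[C:8](N)N`. It is a chain of four carbons with two double bonds. C6 sits at one terminus and carries two methyl groups. C8 sits at the other terminus and carries two amino groups. C7 and C3 are the inner carbons, each with one hydrogen.

Two ring closures are on offer. In channel 2, `C[C:6](C)=[CH:7][CH:3]=[C:8](N)N>>C[C:6]1(C)[CH:7]=[CH:3][C:8]1(N)N`, the new bond C8-C6 forms and the reacting atoms make a ring of four. C8-C3 drops to a single bond, C6-C7 drops to a single bond, and C3-C7 rises to a double bond. The product `CC1(C)C=CC1(N)N` is drawn with no formal charges.

In channel 1, `C[C:6](C)=[CH:7][CH:3]=[C:8](N)N>>C[C:6]1(C)[C@@H:3]([C:8](N)=[NH2+])[CH-:7]1`, the new bond C6-C3 forms and the reacting atoms make a ring of three. The product `C[C:6]1(C)[CH-:7][C@@H:3]1[C:8](N)=[NH2+]` is drawn with a negative charge on C7 and a positive charge on one nitrogen next to C8.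

The forecaster reasoned that the four-ring closure would keep the electrons spread over the whole chain. It thought that the groups on the two termini would add some cost, but it expected the amino pair to help the twisting of the termini. The forecaster pictured the three-ring product as a carbanion with nothing nearby to take up the negative charge. It reasoned that the amino groups would carry the positive end well, while the gas phase would offer nothing to steady separated charges. The forecaster thought that the saddle point of that closure would have to build up this charge separation while bending the chain into a small ring. The forecaster expected that channel 2 would have the lower barrier by a clear gap.

Now the two saddle points, taken as single pictures. For what follows, bond orders are Wiberg bond orders in the IAO basis, at B3LYP-D3(BJ)/def2-SVP on the data set's geometries. For the new bond of the four-membered ring, C8-C6 has made 48% of its change in bond order at the transition state of channel 2, and the transition state of channel 2 is central. For the new bond of the three-membered ring, C6-C3 has made 74% of its change in bond order at the transition state of channel 1, and the transition state of channel 1 is late.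

Next the energies, with one convention: energies are given in electronic energy at B3LYP-D3/TZVP in the gas phase, unless something else is named, and a barrier is counted from the reactant as the data set optimised it on its own. The energies are the RGD1 data set's own, at B3LYP-D3/TZVP; the set assigned each saddle point to its reaction with a trained classifier and reports no path followed from any of them at a DFT level; bond orders and charges are ours, at B3LYP-D3(BJ)/def2-SVP on the data set's geometries.

On the products, the calculation finds that the reaction energy in electronic energy at B3LYP-D3/TZVP in the gas phase (between the molecules of the two sides, each as the data set optimised it on its own) on channel 1, 65.2 kcal/mol, is higher than that on channel 2, 28.5 kcal/mol.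

On which barrier is which: the blind forecast that channel 2 would have the lower barrier holds: the barrier in electronic energy at B3LYP-D3/TZVP in the gas phase (above the reactant as the data set optimised it on its own) on channel 1, 68.2 kcal/mol, is higher than that on channel 2, 49.5 kcal/mol. For the gap, the calculation finds that the barrier in electronic energy at B3LYP-D3/TZVP in the gas phase (above the reactant as the data set optimised it on its own) of channel 2 lies 18.7 kcal/mol below that of channel 1. On the size of that gap: the blind forecast of 15.0 kcal/mol for the gap by which channel 2 would lie below the other, both barriers taken in electronic energy at B3LYP-D3/TZVP in the gas phase (above the reactant as the data set optimised it on its own), came out 3.7 kcal/mol too small. For the fork as a whole, channel 2 is favoured over channel 1, of the channels that the data set holds from this reactant.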